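`[CH2:1]=[CH:5][CH:4]=[CH2:8].C[N:7]=[O:2]>>C[N:7]1[CH2:1][CH:5]=[CH:4][CH2:8][O:2]1`

`CC(=O)/[CH:1]=[CH:5]/[CH:4]=[CH2:8].C[N:7]=[O:2]>>CC(=O)[C@H:1]1[CH:5]=[CH:4][CH2:8][O:2][N:7]1C`

As drawn, from left to right, either reaction is a hetero-Diels-Alder reaction of a diene with a heterodienophile.

The single change between the two structures is the group on C1: the hydrogen member has a plain hydrogen there, and the acetyl member has an acetyl group. C1 is itself a reacting atom, one that gains a bond. In the hydrogen member the diene is butadiene, a chain of four carbons running C1, C5, C4, C8, with double bonds at C1-C5 and C4-C8. The acetyl member has the same chain, with the carbonyl carbon of the acetyl group joined to C1, so its C1 carries one hydrogen and the hydrogen member's C1 carries two. The partner in both is nitrosomethane, with a methyl group on N7 and a double bond at N7-O2. In both members two bonds form, C1-N7 and C8-O2, and no bond breaks as drawn. C1-C5 and C4-C8 each drop to a single bond, C5-C4 rises to a double bond, and N7-O2 drops to a single bond. Each product is a six-membered ring of N7, C1, C5, C4, C8 and O2, with nitrogen and oxygen bonded to each other and the methyl group on N7. In the acetyl member's product the acetyl group stands on C1, the ring carbon next to N7, and C1 is a stereocentre as drawn.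

The barriers are told at B3LYP-D3(BJ)/def2-SVP, in the gas phase, all of them; the zero of both barriers is the separated molecules; both kinds of energy are asked on one set of geometries, optimised at B3LYP-D3(BJ)/def2-SVP, with the harmonic frequencies from there; a gap is called only where it is larger than 1.0 kcal/mol; 298.15 K and 1 atm, ideal gas, are the conditions of the free energies; at the saddle point the two molecules move as one: of two molecules' translation and rotation only one molecule's is left, and the free energy counts that loss where the electronic energy does not.

In electronic energy the calculation gives 11.6 kcal/mol for the hydrogen member and 11.3 kcal/mol for the acetyl member: 0.3 kcal/mol apart, and so too close to call.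

In free energy, the hydrogen member has a barrier of 26.2 kcal/mol and the acetyl member one of 27.5 kcal/mol: the two lie 1.3 kcal/mol apart, and the hydrogen member has the lower barrier.

With the change of the kind of energy the hydrogen member's barrier moves by +14.6 kcal/mol and the acetyl member's by +16.2 kcal/mol; the acetyl member's barrier less the hydrogen member's makes a gap of -0.3 kcal/mol before the change and of +1.3 kcal/mol after, a move of 1.6 kcal/mol.

With 509 pairs of 516 reactions of this class counted, barriers move by 15.2 kcal/mol in the median, gaps by 0.4 kcal/mol, each taken without its sign; in eight of ten pairs the gap moves by 0.7 kcal/mol at most; among the 357 pairs with a called gap in electronic energy the order is the same in free energy for 325, the other way round for none and too close to call for 32; this pair is one of those counted.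

With a further pair of the class in view, the estimate of the gap in free energy is the gap in electronic energy, to within 0.7 kcal/mol in eight cases of ten; the barriers themselves move at least twice as far: 15.2 kcal/mol in the median against 0.4 kcal/mol; the 0.7 kcal/mol comes from the spread of the gaps' moves and holds nothing of the error of the harmonic treatment.

With 1.6 kcal/mol, the move of this pair's gap lies beyond the 0.7 kcal/mol that eight of ten keep; in electronic energy the two are too close to call; in free energy the hydrogen member has the lower barrier.

How often such an estimate holds was counted on some computed cases of the class; for further cases it may hold less often.

Each member's transition state is the exo one; the endo paths are not compared here. B3LYP-D3(BJ)/def2-SVP puts the electronic barriers too low: on the same geometries ωB97M-V/def2-TZVP gives 21.9 kcal/mol for the hydrogen member and 20.3 kcal/mol for the acetyl member. By those values the acetyl member has the lower barrier. In free energy, by the same corrections as above, they become 36.5 kcal/mol for the hydrogen member and 36.5 kcal/mol for the acetyl member, so there the two barriers are too close to rank.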